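At the reactant end of the path, before any bond has started to change, there is one molecule, and the step reads `C[C:11]1=[C:4](C(F)(F)F)[C@@:5]2(Cl)[C:3](=O)[O:7][C@@H:2]1[CH:10]=[CH:8]2>>O=[C:3]=[O:7].C[c:11]1[cH:2][cH:10][cH:8][c:5](Cl)[c:4]1C(F)(F)F`. The step drawn here, read from left to right, is a retro-Diels-Alder loss of carbon dioxide from the bicyclic adduct of a 2-pyrone and an alkyne.

The reactant, `C[C:11]1=[C:4](C(F)(F)F)[C@:5]2(Cl)[CH:8]=[CH:10][C@H:2]1[O:7][C:3]2=O`, is a bicyclic molecule with two bridgehead atoms, C5 and C2, joined by three bridges of two atoms each. Each pair of bridges closes a six-membered ring, which gives three six-membered rings in the drawing. One bridge runs through C4 and C11, which share a double bond. A second runs through C8 and C10, which also share a double bond. The third is the lactone unit: C3 carries the carbonyl oxygen and is bonded to C5, while O7 is the ring oxygen and is bonded to C2.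

The groups on these atoms differ from one end of the molecule to the other. The bridgehead C5 bears a chlorine atom and has three carbon neighbours: the carbonyl carbon C3, the alkene carbon C8, and C4, which bears the trifluoromethyl group. The other bridgehead, C2, bears a hydrogen atom and has O7 as a neighbour, along with C10 and C11; C11 bears the methyl group. C8 and C10 each bear a hydrogen atom.

Two bonds break in this step, and the drawing marks none as forming. C5-C3 breaks, between the chlorine-bearing bridgehead and the carbonyl carbon. C2-O7 breaks, between the hydrogen-bearing bridgehead and the ring oxygen. The lactone bridge comes away as a unit: O7-C3 rises to a double bond, and C3, which keeps its carbonyl oxygen, departs as carbon dioxide, `O=C=O`.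

The six carbons C5, C4, C11, C2, C10 and C8 stay joined in their ring, which becomes the benzene ring of `C[c:11]1[cH:2][cH:10][cH:8][c:5](Cl)[c:4]1C(F)(F)F`. In the reactant, C4-C11 and C8-C10 are drawn double and the other four bonds of this ring are drawn single; in the product all six are ring bonds of the benzene. Each substituent stays on its carbon, so three neighbouring ring atoms carry groups in the product: C11 the methyl group, C4 the trifluoromethyl group and C5 the chlorine atom.

A bond's progress is the share made of its change in Wiberg bond order from end to end of the path; the energies, electronic, in the gas phase, at B3LYP-D3(BJ)/def2-SVP, count from the minimum at the reactant end of the path. The step has a barrier of 16.4 kcal/mol and a reaction energy of -54.4 kcal/mol. At the saddle point C5-C3 measures 1.84 Å (bond order 0.55) and C2-O7 measures 1.87 Å (bond order 0.47). On the mean the two breaking bonds have come 42% of their way at the saddle point; the 372 steps of its class computed alike show a median of 39%, eight of ten between 36% and 41%: this step lies at the upper edge of that span, within a point of its end. Up to a reaction energy of -53.4 kcal/mol, their median, these steps make up the more downhill half, with saddle points at a median of 39%; the other half at 39%: within a point of each other: in this class the two halves do not part; this step is of the more downhill half. Beside two other classes computed alike, from the most downhill on, each with its median reaction energy and the median of how far the bonds have come at its saddle points: this step's class, 372 steps: -53.4 kcal/mol, 39%; a Chapman rearrangement, 144 steps: -18.8 kcal/mol, 46%; a 1,5-shift of a silyl group between the two oxygens of a silyl enol ether of a 1,3-dicarbonyl compound, 49 steps: +0.7 kcal/mol, 50%. In 0 of every 100 steps of this step's class the bond that stands in C5-C3's place is further along at the saddle point than the one in C2-O7's, in 83 the other way round; in 17 the two are level or no call can be made; for this step no call can be made. In this step's class the bonds have come within 3 points of the class's median in eight of ten or more of the steps: so much to allow for on a next step of the class.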